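In `[N-:4]=[N+:3]=[N:5][c:7]1cc(Br)cc[n:1]1`, a six-membered pyridine ring carries two groups: an azide group on C7, the ring carbon bonded to the ring nitrogen N1, and a bromine atom on the ring carbon opposite N1. With labels on the reacting atoms, the step is `Brc1cc[n:1][c:7]([N:5]=[N+:3]=[N-:4])c1>>Brc1cc[n:1]2[n:4][n:3][n:5][c:7]2c1`. As drawn, from left to right, this step is an azide-tetrazole ring closure. The azide group is a chain of three nitrogen atoms: N5 is bonded to C7, N3 stands in the middle with a formal positive charge, and N4 stands at the end with a formal negative charge. The chain is drawn with two double bonds. N1 bears no substituent: its two bonds in the reactant are ring bonds, one to C7 and one to an unsubstituted ring carbon. C7 has three neighbours, namely N1, N5 and a second unsubstituted ring carbon. The bromine atom sits on neither reacting atom, and its bond is not among those that change. One bond forms, N1-N4, which joins the end of the azide chain to the ring nitrogen. C7-N5, a single bond in the reactant, gains double-bond character, and the chain's two double bonds, N3-N5 and N3-N4, become aromatic ring bonds. The product `Brc1cc[n:1]2[n:4][n:3][n:5][c:7]2c1` has a new five-membered ring made up of N1, N4, N3, N5 and C7, with N3-N4 as one of its bonds, fused to the six-membered ring through N1 and C7. N1 now has three ring bonds, N4 now has two nitrogen neighbours, and no formal charge remains. Geometries from B3LYP-D3(BJ)/def2-SVP; on them electronic energies in the gas phase, barriers from the reactant at its lowest located minimum. From B3LYP-D3(BJ)/def2-SVP to B3LYP-D3(BJ)/def2-TZVP this step's barrier goes from 21.1 kcal/mol to 21.0 kcal/mol: by -0.1 kcal/mol. Of its class 355 steps are computed alike: for them that move has a median of -0.1 kcal/mol, and eight of ten lie between -0.5 kcal/mol and +0.7 kcal/mol: this step lies inside that span. The class's median move, -0.1 kcal/mol, is small: what counts on a next step of this class computed alike is the allowance: the barrier at B3LYP-D3(BJ)/def2-SVP with the median added came within 0.8 kcal/mol of the barrier at B3LYP-D3(BJ)/def2-TZVP in eight of ten or more of these steps. Tried on this step: 21.0 kcal/mol expected, 21.0 kcal/mol found at B3LYP-D3(BJ)/def2-TZVP: off by 0.0 kcal/mol, inside the allowance.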